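Look first at the two molecules as drawn, before any number comes in. In the azide `C[N:3]=[N+:2]=[N-:4]` a methyl group sits on N3, N2 is the central nitrogen, and N4 at the other end carries no substituent. In `CC(C)O[C:1]1=[CH:7]CCC1` the ring has five carbons, and its double bond joins C1 to C7. An isopropoxy group sits on C1, and C7 bears one hydrogen.

What can these two partners do with each other? Each end of the azide can bond to one end of the double bond, and you can line them up in two ways. One way forms N3-C7 and N4-C1, with the isopropoxy-bearing carbon at terminal nitrogen: `C[N:3]=[N+:2]=[N-:4].CC(C)O[C:1]1=[CH:7]CCC1>>CC(C)O[C@@:1]12CCC[C@@H:7]1[N:3](C)[N:2]=[N:4]2`. The other way forms N3-C1 and N4-C7, with the isopropoxy-bearing carbon at substituted nitrogen: `C[N:3]=[N+:2]=[N-:4].CC(C)O[C:1]1=[CH:7]CCC1>>CC(C)O[C@:1]12CCC[C@H:7]1[N:4]=[N:2][N:3]2C`. Either way a new ring of five atoms closes, and C1-C7 and N2-N3 each drop to a single bond. Watch the methyl group, the mark that tells the two products apart. In `CC(C)O[C@@:1]12CCC[C@@H:7]1[N:3](C)[N:2]=[N:4]2` the methyl-bearing N3 is bonded to C7, and in `CC(C)O[C@:1]12CCC[C@H:7]1[N:4]=[N:2][N:3]2C` it is bonded to C1.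

Which way would you bet from the structures alone? The forecaster reasoned that the isopropoxy group would push electron density onto C7. It expected C7 to be the nucleophilic end of the alkene and C1 the electrophilic end. The forecaster expected the oxygen to stabilize positive charge building at C1. On the azide, N4 should be the electrophilic end and N3 the nucleophilic end. The forecaster expected that the pairing of C7 with N4 and C1 with N3 would have the lower barrier. It guessed a size for the gap between the two paths as well.

Time for the energies. What follows is electronic energy at ωB97M-V/def2-TZVP on geometries from B3LYP-D3(BJ)/def2-SVP in the gas phase, with each barrier counted from the separated molecules, wherever nothing else is named. The blind forecast that the isopropoxy-bearing carbon at substituted nitrogen path would have the lower barrier holds: the barrier in electronic energy above the separated molecules at ωB97M-V/def2-TZVP//B3LYP-D3(BJ)/def2-SVP in the gas phase on the isopropoxy-bearing carbon at substituted nitrogen path, 19.2 kcal/mol, is lower than that on the isopropoxy-bearing carbon at terminal nitrogen path, 23.1 kcal/mol. As for the size of the separation, the blind forecast of 3.5 kcal/mol for the gap by which the isopropoxy-bearing carbon at substituted nitrogen path would lie below the other, both barriers taken in electronic energy above the separated molecules at ωB97M-V/def2-TZVP//B3LYP-D3(BJ)/def2-SVP in the gas phase, came out 0.4 kcal/mol too small, which counts as a hit. At the fork itself, the isopropoxy-bearing carbon at substituted nitrogen path is favoured over the isopropoxy-bearing carbon at terminal nitrogen path, of the paths computed: the barrier in electronic energy above the separated molecules at ωB97M-V/def2-TZVP//B3LYP-D3(BJ)/def2-SVP in the gas phase of the isopropoxy-bearing carbon at substituted nitrogen path lies 3.9 kcal/mol below that of the isopropoxy-bearing carbon at terminal nitrogen path.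

How do the two saddle points look? The optimised structure of the one has N3-C7 at 2.17 Å and N4-C1 at 2.22 Å at the transition state of the isopropoxy-bearing carbon at terminal nitrogen path. Its rival has N3-C1 at 2.29 Å and N4-C7 at 2.07 Å at the transition state of the isopropoxy-bearing carbon at substituted nitrogen path.

How far have the new bonds come by then? By bond order is meant the Wiberg bond order in the IAO basis, at B3LYP-D3(BJ)/def2-SVP. The mean share of their change in bond order that the two forming bonds have made at the transition state of the isopropoxy-bearing carbon at terminal nitrogen path, 32%, and that at the transition state of the isopropoxy-bearing carbon at substituted nitrogen path, 33%, are about the same. On the position along the path, the transition state is early in both paths.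

And are the two new bonds in balance with each other? At the transition state of the isopropoxy-bearing carbon at terminal nitrogen path, N3-C7 and N4-C1 are about equally far along, while at the transition state of the isopropoxy-bearing carbon at substituted nitrogen path, N3-C1 is less advanced than N4-C7. You can put a single figure on this balance: the synchronicity at the transition state of the isopropoxy-bearing carbon at terminal nitrogen path, 0.99, is larger than that at the transition state of the isopropoxy-bearing carbon at substituted nitrogen path, 0.74.

What about the two products, once the rings are closed? The reaction energy in electronic energy between the separate, relaxed molecules of the two sides at ωB97M-V/def2-TZVP//B3LYP-D3(BJ)/def2-SVP in the gas phase on the isopropoxy-bearing carbon at terminal nitrogen path, -33.9 kcal/mol, and that on the isopropoxy-bearing carbon at substituted nitrogen path, -34.6 kcal/mol, are about the same.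

For a last comparison of the two saddle points, the barrier in electronic energy above the separated molecules at B3LYP-D3(BJ)/def2-SVP in the gas phase on the isopropoxy-bearing carbon at terminal nitrogen path, 16.2 kcal/mol, is higher than that on the isopropoxy-bearing carbon at substituted nitrogen path, 12.0 kcal/mol.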